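`O=C1CN[CH:4]2[O:5][N:1]12`

One bond has to go in this step: C4-O5 breaks. Nothing new forms as the structures are drawn. The starting material `O=C1CN[CH:4]2[O:5][N:1]12` carries a small ring made of N1, C4 and O5, fused onto a five-membered ring that holds the carbonyl group, a methylene group and an amine nitrogen bearing a hydrogen. C4 is tied to both nitrogens and to O5. Once O5 lets go of C4, it remains attached to N1 alone and is drawn with a negative charge, while C4 is drawn with a double bond to the other ring nitrogen, which takes the positive charge. That gives `O=C1C[NH+]=[CH:4][N:1]1[O-:5]`. The five-membered ring stays intact throughout; only the small ring opens. At the saddle point the reacting atoms N1, C4 and O5 form a ring of three atoms.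

For somebody who wants to use a calculated barrier, the first thing to settle is what kind of number is on offer. The convention: unless something else is named, an energy here is an electronic energy at B3LYP-D3(BJ)/def2-SVP in the gas phase, and a barrier is counted from the minimum at the reactant end of the path. The saddle point and the minima on either side of it were optimised at that level, and every other level named below is an energy evaluation on those same structures.

How high is the climb out of the starting material, and where does the opened product end up? The calculation gives a 23.3 kcal/mol barrier in electronic energy above the minimum at the reactant end of the path at B3LYP-D3(BJ)/def2-SVP in the gas phase. For the step as a whole it gives a -10.5 kcal/mol reaction energy in electronic energy between the minima at the two ends of the path at B3LYP-D3(BJ)/def2-SVP in the gas phase.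

What does the dispersion term contribute here? With it left out, the calculation gives a 23.4 kcal/mol barrier in electronic energy above the minimum at the reactant end of the path at B3LYP/def2-SVP//B3LYP-D3(BJ)/def2-SVP in the gas phase, and at B3LYP-D3(BJ)/def2-SVP, in electronic energy, the D3(BJ) dispersion term moves the barrier, counted from the minimum at the reactant end of the path, by 0.1 kcal/mol, which counts as about the same. The reaction energy then comes out as a -10.4 kcal/mol reaction energy in electronic energy between the minima at the two ends of the path at B3LYP/def2-SVP//B3LYP-D3(BJ)/def2-SVP in the gas phase.

How does the number move at the next level? The calculation gives a 29.7 kcal/mol barrier in electronic energy above the minimum at the reactant end of the path at M06-2X/def2-TZVP//B3LYP-D3(BJ)/def2-SVP in the gas phase. Set against the level of the geometry, going from B3LYP-D3(BJ)/def2-SVP to M06-2X/def2-TZVP//B3LYP-D3(BJ)/def2-SVP, in electronic energy in the gas phase, raises the barrier, counted from the minimum at the reactant end of the path, by 6.5 kcal/mol. For the whole step this level gives a -2.6 kcal/mol reaction energy in electronic energy between the minima at the two ends of the path at M06-2X/def2-TZVP//B3LYP-D3(BJ)/def2-SVP in the gas phase.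

One level remains, and the same two questions apply to it. Here the calculation gives a 27.4 kcal/mol barrier in electronic energy above the minimum at the reactant end of the path at ωB97M-V/def2-TZVP//B3LYP-D3(BJ)/def2-SVP in the gas phase. The whole step comes out as a -2.1 kcal/mol reaction energy in electronic energy between the minima at the two ends of the path at ωB97M-V/def2-TZVP//B3LYP-D3(BJ)/def2-SVP in the gas phase. As for the shift of the barrier, going from B3LYP-D3(BJ)/def2-SVP to ωB97M-V/def2-TZVP//B3LYP-D3(BJ)/def2-SVP, in electronic energy in the gas phase, raises the barrier, counted from the minimum at the reactant end of the path, by 4.1 kcal/mol.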